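`[H]/[N:7]=[C:1](\N)[CH:8](N)[C:3](=O)O>>N/[C:1]([NH:7][C:3](=O)O)=[CH:8]/N`

Of the carbon that bears the amino group and the carboxyl group and the nitrogen of the imine, whose charge changes most toward negative on the way to the transition state?

As drawn, the reactant `[H]/[N:7]=[C:1](\N)[CH:8](N)[C:3](=O)O` is an amidine whose central carbon is joined to an amino-substituted carbon that holds a carboxylic acid group; the product `N/[C:1]([NH:7][C:3](=O)O)=[CH:8]/N` is a carbamic acid on a diaminoalkene. The carboxyl group migrates from carbon to nitrogen: C3-N7 forms and C8-C3 breaks, the reacting atoms making a ring of four atoms at the transition state.

Atom by atom, the IAO charge, at B3LYP-D3(BJ)/def2-SVP, in e at the reactant end of the path, then at the transition state, then at the product end: C3 0.51, 0.55, 0.59; C8 -0.09, -0.28, -0.21; C1 0.27, 0.31, 0.22; N7 -0.53, -0.34, -0.41.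

C8 is the carbon that bears the amino group and is left by the carboxyl group, and in the calculation the largest shift toward negative charge among the labelled atoms on the way to the transition state is C8's: 0.19 e. N7 is the imine nitrogen of the amidine, with one hydrogen, which receives the carboxyl carbon; here the largest shift toward positive charge among the labelled atoms on the way to the transition state is N7's: 0.19 e.

Bond by bond, the Wiberg order (IAO basis, at B3LYP-D3(BJ)/def2-SVP) at the reactant end of the path, the transition state, the product end: C3-N7 0.01, 0.64, 0.99; C8-C3 0.91, 0.44, 0.01; C8-C1 0.94, 1.06, 1.69; C1-N7 1.76, 1.50, 1.01.

A synchronicity of 1 would mean that the bonds that form or break (C3-N7 and C8-C3) have all gone through the same share of their change in bond order at the transition state; it is 0.90, and the bonds that only change their order are not counted in it.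

The transition state has a single imaginary frequency of 510i cm-1; of the stretching of the two forming and breaking bonds in that mode C8-C3 makes up the largest share, 67%.

Added up over the changing bonds that end at one atom, the Wiberg orders at the reactant end of the path, at the transition state and at the product end come to: C8 (C8-C3 and C8-C1): 1.85, 1.50, 1.70, lowest at the transition state; N7 (C3-N7 and C1-N7): 1.77, 2.14, 2.00, highest at the transition state.

For the migration of the carboxyl group from C8 to N7 the calculation gives a barrier of 66.3 kcal/mol in electronic energy above the minimum at the reactant end of the path at ωB97M-V/def2-TZVP//B3LYP-D3(BJ)/def2-SVP in the gas phase.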